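The step as drawn is `COC(=O)Cc1cccc[n:9]1.[CH2:2]1[O:7][O:4]1>>COC(=O)Cc1cccc[n+:9]1[O-:7].[CH2:2]=[O:4]`. In the first molecule, the ring nitrogen N9 bears no substituent, and the ring carbon next to it carries a methylene group that leads on to the ester group. The second molecule is a three-membered ring of one carbon and two oxygens. Its carbon, C2, carries two hydrogens and no other group. Reading across the arrow, N9-O7 forms, O7-O4 breaks, O7-C2 breaks, and O4-C2 rises to a double bond.

The step drawn here, read from left to right, is an oxidation of a pyridine at nitrogen to its N-oxide by a dioxirane.

The forecaster pictured the lone pair on N9 attacking O7 along the axis of the weak peroxide bond. The forecaster judged this nitrogen a moderately good nucleophile. It expected the parent dioxirane to be unusually reactive because nothing on C2 would block the approach. It also expected part of the ring opening and of the new carbon-oxygen double bond to be felt already at the transition state. For the whole step, the forecaster expected large driving forces from the ring opening, from a strong carbon-oxygen double bond replacing a weak oxygen-oxygen single bond, and from a reasonably strong nitrogen-oxygen bond. It reasoned that only the cost of creating the charge-separated product would stand against them.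

To put figures on this, the level is ωB97M-V/def2-TZVP//B3LYP-D3(BJ)/def2-SVP in the gas phase, the energies are given in electronic energy and a barrier is counted from the separated molecules, unless something else is named. The calculation gives a barrier of 15.9 kcal/mol at ωB97M-V/def2-TZVP//B3LYP-D3(BJ)/def2-SVP in the gas phase, in electronic energy, above the separated molecules. The blind forecast of 15.0 kcal/mol for the barrier in electronic energy above the separated molecules at ωB97M-V/def2-TZVP//B3LYP-D3(BJ)/def2-SVP in the gas phase turned out 0.9 kcal/mol too low, which counts as a hit.

That figure belongs to one kind of energy, and the others can be taken in turn. Zero-point energy is the vibrational energy that a molecule keeps even at absolute zero. With that term included, the step shows a barrier of 16.8 kcal/mol at ωB97M-V/def2-TZVP//B3LYP-D3(BJ)/def2-SVP in the gas phase, in electronic energy with zero-point energy, above the separated molecules. Enthalpy comes next, with a barrier of 16.3 kcal/mol at ωB97M-V/def2-TZVP//B3LYP-D3(BJ)/def2-SVP in the gas phase, in enthalpy, above the separated molecules. The harmonic treatment of free energy brings a barrier of 30.2 kcal/mol at ωB97M-V/def2-TZVP//B3LYP-D3(BJ)/def2-SVP in the gas phase, in free energy (harmonic, 1 atm), above the separated molecules. The treatment of low modes brings a barrier of 29.7 kcal/mol at ωB97M-V/def2-TZVP//B3LYP-D3(BJ)/def2-SVP in the gas phase, in free energy (low modes after Grimme, 1 atm), above the separated molecules. The other standard state brings a barrier of 28.3 kcal/mol at ωB97M-V/def2-TZVP//B3LYP-D3(BJ)/def2-SVP in the gas phase, in free energy (harmonic, 1 M), above the separated molecules and a barrier of 27.8 kcal/mol at ωB97M-V/def2-TZVP//B3LYP-D3(BJ)/def2-SVP in the gas phase, in free energy (low modes after Grimme, 1 M), above the separated molecules.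

The level of theory is the next thing to vary. Level after level on the same structures (the saddle point and the minima on both sides, from B3LYP-D3(BJ)/def2-SVP), the barrier in electronic energy above the separated molecules in the gas phase reads 2.5 kcal/mol at B3LYP-D3(BJ)/def2-SVP, 17.9 kcal/mol at M06-2X/6-31G(d), 10.6 kcal/mol at PBE0-D3(BJ)/def2-TZVP, 11.6 kcal/mol at ωB97X-D/6-311+G(d,p) and 15.9 kcal/mol at ωB97M-V/def2-TZVP. The geometry's own level serves as the reference for each comparison. Set against B3LYP-D3(BJ)/def2-SVP, M06-2X/6-31G(d)//B3LYP-D3(BJ)/def2-SVP raises the barrier, counted from the separated molecules, by 15.4 kcal/mol; both barriers are in electronic energy in the gas phase. Likewise, set against B3LYP-D3(BJ)/def2-SVP, PBE0-D3(BJ)/def2-TZVP//B3LYP-D3(BJ)/def2-SVP raises the barrier, counted from the separated molecules, by 8.1 kcal/mol; both barriers are in electronic energy in the gas phase. In the same way, set against B3LYP-D3(BJ)/def2-SVP, ωB97X-D/6-311+G(d,p)//B3LYP-D3(BJ)/def2-SVP raises the barrier, counted from the separated molecules, by 9.1 kcal/mol; both barriers are in electronic energy in the gas phase.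

Continuum solvent comes last. With acetonitrile as the medium, the barrier, counted from the separated molecules, falls by 5.6 kcal/mol on the way from the gas phase into a conductor-like polarizable continuum model of acetonitrile, at B3LYP-D3(BJ)/def2-SVP, in electronic energy. Likewise, the barrier, counted from the separated molecules, falls by 3.6 kcal/mol on the way from the gas phase into the SMD (solvation model based on density) continuum model of acetonitrile, at B3LYP-D3(BJ)/def2-SVP, in electronic energy. With toluene as the medium, the barrier, counted from the separated molecules, falls by 2.7 kcal/mol on the way from the gas phase into a conductor-like polarizable continuum model of toluene, at B3LYP-D3(BJ)/def2-SVP, in electronic energy. Likewise, the barrier, counted from the separated molecules, falls by 1.6 kcal/mol on the way from the gas phase into the SMD (solvation model based on density) continuum model of toluene, at B3LYP-D3(BJ)/def2-SVP, in electronic energy.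

The step leads to the products. The step has a reaction energy of -29.5 kcal/mol at ωB97M-V/def2-TZVP//B3LYP-D3(BJ)/def2-SVP in the gas phase, in electronic energy, between the minima at the two ends of the path. It also has a reaction energy of -36.7 kcal/mol at B3LYP-D3(BJ)/def2-SVP in the gas phase, in electronic energy, between the minima at the two ends of the path. It further has a reaction energy of -30.2 kcal/mol at ωB97M-V/def2-TZVP//B3LYP-D3(BJ)/def2-SVP in the gas phase, in electronic energy, between the separate, relaxed molecules of the two sides. The blind forecast of -38.0 kcal/mol for the reaction energy in electronic energy between the separate, relaxed molecules of the two sides at ωB97M-V/def2-TZVP//B3LYP-D3(BJ)/def2-SVP in the gas phase turned out 7.8 kcal/mol too low.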